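Which bonds have to be made and which have to change when the nitrile sulfide and the cyclohexenyl acetate of this reaction combine, `[CH:4]#[N+:6][S-:9].CC(=O)O[C:3]1=[CH:5]CCCC1>>CC(=O)O[C@:3]12CCCC[C@H:5]1[CH:4]=[N:6][S:9]2`? As drawn, from left to right, this step is a 1,3-dipolar cycloaddition of a nitrile sulfide to an alkene.

The bonds to be made are C4-C5 and S9-C3. The bonds that change their order are C4-N6 and C5-C3, and no bond breaks outright.

The nitrile sulfide `[CH:4]#[N+:6][S-:9]` is a chain of three heavy atoms, C4, N6 and S9. C4 carries one hydrogen and is joined to N6 by a triple bond. N6 bears a formal positive charge, and S9, at the other end of the chain, bears a formal negative charge. The sulfur atom has no further substituent.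

The alkene `CC(=O)O[C:3]1=[CH:5]CCCC1` is a six-membered carbocycle with one ring double bond, C5-C3, and four ring methylene groups. C3 carries no hydrogen: it bears the acetate oxygen and a ring methylene. C5 bears one hydrogen and a ring methylene. The acetate group consists of that oxygen, a carbonyl group and a methyl group, and its bonds are unchanged as drawn.

The two ends of the chain pair with the two alkene carbons in one definite way. C4 forms its new bond to C5, the carbon with the hydrogen, and S9 forms its new bond to C3, the carbon with the acetate oxygen. C5-C3 drops to a single bond. C4-N6 drops from a triple to a double bond. The nitrogen-sulfur bond remains in place.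

The product `CC(=O)O[C@:3]12CCCC[C@H:5]1[CH:4]=[N:6][S:9]2` carries no formal charges and has a new five-membered ring holding sulfur and nitrogen, fused to the carbocycle at C5-C3. C3 now bears sulfur as well as the acetate oxygen, C5 bears C4 as well as its hydrogen, and both are drawn as stereocentres.

In this class two molecules meet at the saddle point; level, geometries and harmonic frequencies: B3LYP-D3(BJ)/def2-SVP; ideal gases, 298.15 K, 1 atm each; barriers count from the separated molecules. The Gibbs free energy of activation is the electronic barrier plus the changes in zero-point energy and thermal enthalpy, plus the entropy term, which is minus the temperature times the change in entropy. The barrier goes from 6.0 kcal/mol in electronic energy to 18.8 kcal/mol in free energy: by +12.8 kcal/mol. Two molecules become one unit at the saddle point, so free motion turns into vibration: the entropy term alone comes to +12.3 kcal/mol. In the 491 reactions counted for this class the median correction is +13.3 kcal/mol, four in five from +12.2 kcal/mol to +14.8 kcal/mol; here it lies inside that range. For a further reaction of the class: its electronic barrier plus 13.3 kcal/mol, margin 1.5 kcal/mol: enough in at least four of five counted reactions. Here: 19.3 kcal/mol by the sum, 18.8 kcal/mol by the calculation: 0.5 kcal/mol apart, inside the margin.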